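Start with the bond that forms and the bond that breaks, both in this drawing: `[Pd+:5]<-1([CH2:2][CH2:6]c2c(C(F)(F)F)cc(cc2)N2CC[C@@H](C2)c2oc([nH]n2)=O)<-[P:4](CCC[P:3]1(C)C)(C)C>>[PdH+:5]<-1<-2(<-[CH:6](c3c(cc(N4CC[C@H](c5n[nH]c(o5)=O)C4)cc3)C(F)(F)F)=[CH2:2]2)<-[P:4](C)(CCC[P:3]1(C)C)C` In the drawing Pd5-H6 forms while C6-H6 breaks; C6 joins Pd5 as part of the bound alkene. The drawing shows a beta-hydride elimination at cationic palladium. What holds the metal besides the organic chain? At the start Pd5 bears bis(dimethylphosphino)propane. Both energies and geometries rest on a neural network potential, OrbMol v2. Each phosphorus in the drawing carries two methyl groups, and the three-carbon tether between P3 and P4 makes a six-membered ring through Pd5. The organic chain runs from Pd5 to C2 and on to C6, and C6 carries H6 and an aryl ring. That aryl ring bears a trifluoromethyl group and a five-membered ring with one nitrogen. This nitrogen ring, attached through its nitrogen, bears in turn a five-membered ring with one oxygen and two nitrogens. Those rings lie away from the metal, and none of their bonds change in this step.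

The drawing leaves some things open. Does anything touch Pd5 at the start beyond its drawn bonds? At the start H6 and C6 are held by Pd5 in an agostic contact, which the drawing omits. Does anything balance the charge marked on Pd5? The system is a cation with one charge, computed without a counterion. Which atoms face each other across the metal, and does that arrangement hold through the step? At the start C2 stands across Pd5 from P4, at the end the former H6 from P3, and no rearranged form was calculated.

Now follow the atoms, with H6 first. C6-H6 is 1.17 Å at the start and 1.70 Å in the transition structure, and Pd5-H6 is 1.60 Å at the saddle point and 1.57 Å at the end. The angle P4-Pd5-H6 moves from 90° at the saddle point to 75° at the end. Turn next to the two carbons on the metal. Pd5-C6 runs from 2.37 Å at the start to 2.28 Å at the saddle point. Pd5-C2 is 2.02 Å at the start, 2.14 Å at the saddle and 2.28 Å at the end. C2-C6 is 1.50 Å at the start, 1.41 Å in the transition structure and 1.37 Å at the end. Last, look at the two phosphorus atoms. Pd5-P3 passes from 2.24 Å at the start to 2.32 Å in the transition structure and to 2.36 Å at the end. Pd5-P4 passes from 2.35 Å at the start to 2.29 Å in the transition structure and to 2.24 Å at the end.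

On to the energies. OrbMol v2 imitates ωB97M-V/def2-TZVPD; a small network trained at that level on like steps corrected the electronic energies. Zero-point energy is missing from the electronic energies, while a hydrogen moves in this step. Counting starts at the first minimum, in gas-phase electronic energy, if nothing else is said. The forward step faces a 6.6 kcal/mol barrier in electronic energy. The path started from a single initial conformer. Counted from the start, the final form is 4.6 kcal/mol higher in electronic energy. The same step carries a barrier of 5.6 kcal/mol in free energy (298 K, one atmosphere, low modes treated after Grimme), and in free energy at 298 K the end lies at 4.1 kcal/mol against the start. The correction enters the electronic energy only, and the thermal terms are the potential's own. Keep one caution in your notes for this step. One barrier of the step, forward or back, lies near the method's error.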